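`C[C:9](C)(C)[B:3]1OCCO1.C[C:1](=[O:5])[OH:6]`

B3 sits in a five-membered ring between two ring oxygens and carries C9, a carbon with three methyl groups. In the acid, C1 bears a methyl group, a doubly bonded O5 and O6, and O6 bears H6. The reaction as drawn is `C[C:9](C)(C)[B:3]1OCCO1.C[C:1](=[O:5])[OH:6]>>C[CH:9](C)C.C[C:1]([O:5][B:3]1OCCO1)=[O:6]`.

The step drawn here, read from left to right, is a protonolysis of a carbon-boron bond by a carboxylic acid through a six-membered ring.

Two bonds form and two break: B3-O5 and C9-H6 form, B3-C9 and H6-O6 break. The reacting atoms B3, O5, C1, O6, H6 and C9 form a ring of six atoms in the transition state.

How hard should this step be, judged from the structures alone? The forecaster reasoned that C9 would have nothing to stabilize negative charge and that the transfer of H6 would be the expensive part. It reasoned that the oxygens on B3 would make the contact with O5 less rewarding. The forecaster judged that a plain alkyl carbon would leave poorly and that no second acid molecule would be there to help.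

In what sequence should the bonds move? The forecaster expected the contact of O5 with B3 to come before the stiff proton transfer, so B3-O5 should change earlier than C9-H6. It reasoned that the late arrival of H6 would place the transition state late, with B3-C9 largely broken and H6 mostly transferred. It expected a single saddle and a path in one stage with no intermediate.

The calculation now takes over. Energies are given in electronic energy at B3LYP-D3(BJ)/def2-SVP in the gas phase, unless something else is named, and a barrier is counted from the complex of the two partners. By bond order is meant the Wiberg bond order in the IAO basis, by charge the IAO charge. Where do B3-O5 and C9-H6 stand on the reactant side of the stretch? At 2% of the stretch of the path in which the bonds change the electronic energy at B3LYP-D3(BJ)/def2-SVP in the gas phase is 15.5 kcal/mol above the complex of the two partners, with B3-O5 at 2.01 Å (bond order 0.28), C9-H6 at 2.64 Å (0.00), B3-C9 at 1.60 Å (0.91), H6-O6 at 0.98 Å (0.80).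

Where does the transition state lie? The transition state lies at 61% of the stretch of the path in which the bonds change. The blind forecast that the transition state would be late does not hold: judged by how far the bond changes have come, the transition state is central.

How high is that saddle? The climb comes out as a 42.6 kcal/mol barrier in electronic energy above the complex of the two partners at B3LYP-D3(BJ)/def2-SVP in the gas phase. Beside it stands a 41.2 kcal/mol barrier in electronic energy above the complex of the two partners at ωB97M-V/def2-TZVP//B3LYP-D3(BJ)/def2-SVP in the gas phase. On the height of the saddle, the blind forecast of 36.0 kcal/mol for the barrier in electronic energy above the complex of the two partners at B3LYP-D3(BJ)/def2-SVP in the gas phase lies 6.6 kcal/mol under the calculated value.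

Do the bonds change together or one after the other? Along the path H6-O6 and C9-H6 change together, and along the path H6-O6 and B3-C9 change together. Turning to B3-O5 and C9-H6, the blind forecast that B3-O5 would change before C9-H6 along the path has the numbers leaning in its favor: the bond orders put B3-O5 ahead, though the lead is not wide enough on every measure for a firm call.

Now to C9-H6 and H6-O6 on the product side of the saddle. At 75% of the stretch of the path in which the bonds change the electronic energy at B3LYP-D3(BJ)/def2-SVP in the gas phase is 22.9 kcal/mol above the complex of the two partners, with B3-O5 at 1.45 Å (bond order 0.87), C9-H6 at 1.11 Å (0.68), B3-C9 at 2.16 Å (0.20), H6-O6 at 1.86 Å (0.03). At 75% of that stretch the path is not yet at its end: the energy there lies 37.0 kcal/mol above the minimum at the product end of the path. The step as a whole has a reaction energy of -14.1 kcal/mol in electronic energy between the minima at the two ends of the path at B3LYP-D3(BJ)/def2-SVP in the gas phase. The blind forecast that the path would run in one stage holds: the path has a single stage.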